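Read the groups at the reacting atoms off the drawing: `Br[C:7]#[N+:8][O-:9].O=C(C1CC1)[CH:2]=[CH2:3]>>O=C(C1CC1)[C@@H:2]1[O:9][N:8]=[C:7](Br)[CH2:3]1`. Bromine sits on C7, the carbon of the nitrile oxide, and the carbonyl carbon of a ketone sits on C2, the inner carbon of the alkene. The step drawn here, read from left to right, is a 1,3-dipolar cycloaddition of a nitrile oxide to an alkene.

The nitrile oxide, `[O-:9][N+:8]#[C:7]Br`, is a chain of C7, N8 and O9 with bromine at its carbon end, a triple bond between C7 and N8, a formal plus charge on N8 and a formal minus charge on O9. The alkene partner, `[CH2:3]=[CH:2]C(=O)C1CC1`, is a ketone whose carbonyl carbon carries a cyclopropane ring on one side and a vinyl group on the other. In that vinyl group C2 bears one hydrogen and C3 is the methylene end with two hydrogens. The carbonyl oxygen and the three-membered ring carry no labels, and none of their bonds changes in this step.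

Two bonds form: C7-C3 joins the nitrile oxide carbon to the methylene end, and O9-C2 joins the oxygen to the carbon bearing the ketone. C7-N8 drops to a double bond, and C3-C2 drops to a single bond. At the saddle point the reacting atoms form a ring of five atoms, and the ketone's carbonyl group there is s-cis to the reacting C3-C2 double bond. The product, `O=C(C1CC1)[C@H:2]1[CH2:3][C:7](Br)=[N:8][O:9]1`, has a new five-membered ring of one oxygen, one nitrogen and three carbons, with the formal charges gone. Bromine remains on C7, and C2 is now a stereocentre bearing the ketone, one hydrogen and the ring oxygen.

Counted from the complex of the two partners: electronic energies, gas phase, geometries from B3LYP-D3(BJ)/def2-SVP throughout. Counted from the separated molecules this step's barrier at B3LYP-D3(BJ)/def2-SVP is 1.6 kcal/mol: the two first bind to a complex 6.8 kcal/mol below them, and it is from that complex that the climb to the saddle point starts; so the barriers here count from it. Keep basis-set superposition in mind: with a double-zeta basis, partners that sit close use each other's basis functions, so the complex and the saddle point both come out a few kcal/mol too low relative to the separated molecules. 8.4 kcal/mol at B3LYP-D3(BJ)/def2-SVP, 8.8 kcal/mol at B3LYP-D3(BJ)/def2-TZVP: this step's barrier moves by +0.4 kcal/mol between the two. In its class, 1,474 steps computed alike, the same change comes to +0.7 kcal/mol in the median and to between +0.1 kcal/mol and +1.2 kcal/mol in eight of ten: this step lies inside that span. For a next step of this class computed alike: add the class's median to the barrier at B3LYP-D3(BJ)/def2-SVP and allow for 0.6 kcal/mol: in eight of ten or more of these steps the sum lay that near the barrier at B3LYP-D3(BJ)/def2-TZVP. On this step itself 8.4 kcal/mol with the median added gives 9.1 kcal/mol, 0.3 kcal/mol from the 8.8 kcal/mol at B3LYP-D3(BJ)/def2-TZVP: within that allowance; taken as it is, the barrier at B3LYP-D3(BJ)/def2-SVP misses that at B3LYP-D3(BJ)/def2-TZVP by 0.4 kcal/mol; this step is one of the 1,474 steps counted.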